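`O[CH3:4].N/[N:6]=[CH:8]/N`

On C4 of `O[CH3:4]` sit the hydroxyl group and the hydrogen H4. In `N/[N:6]=[CH:8]/N`, C8 carries an amino group and a double bond to N6, and N6 carries a second amino group. The step as drawn is `O[CH3:4].N/[N:6]=[CH:8]/N>>N[NH:6][C@H:8](N)[CH2:4]O`. Two bonds form, C4-C8 and H4-N6; C4-H4 breaks and C8-N6 drops to a single bond. The reacting atoms C4, H4, N6 and C8 form a ring of four atoms at the transition state.

The forecaster reasoned that C4-H4 was an ordinary bond with only a slight weakening from the hydroxyl group. It argued that a neutral N6 would be a poor partner for taking up the hydrogen. The amino groups should push electron density into the double bond and make C8 a weaker target for C4. The forecaster concluded that the tight, poorly overlapping ring would make the barrier hard to climb. On timing, the forecaster reasoned that H4 was the lightest and most mobile atom and that N6 was the most basic site. The forecaster expected C4-H4 to change before C4-C8. It pictured a hydroxymethyl fragment with carbanion character that would then close onto C8. The path should therefore run in two stages through a single transition state. The exchange of bonds should be roughly thermoneutral, and the forecaster inferred that the transition state would sit near the middle of the path.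

Unless something else is named, an energy here is an electronic energy at B3LYP-D3(BJ)/def2-SVP in the gas phase, and a barrier is counted from the complex of the two partners. By bond order is meant the Wiberg bond order in the IAO basis. The atoms to watch on the climb are C4, H4 and N6: 25% into the stretch of the path in which the bonds change, the electronic energy at B3LYP-D3(BJ)/def2-SVP in the gas phase stands at 75.7 kcal/mol above the complex of the two partners; C4-C8 is 2.20 Å long (bond order 0.09), H4-N6 is 1.55 Å long (0.08), C4-H4 is 1.28 Å long (0.61).

Where does the transition state lie? The transition state comes at 39% of the stretch of the path in which the bonds change. The blind forecast that the transition state would be central holds: the three forming and breaking bonds have made 49% of their change in bond order at the transition state, on average: by that measure (under 40% early, over 60% late) it is central; where it lies on the way, in per cent of the stretch, is another measure.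

How high does it stand? The calculation gives a barrier in electronic energy above the complex of the two partners at ωB97M-V/def2-TZVP//B3LYP-D3(BJ)/def2-SVP in the gas phase that comes to 93.3 kcal/mol. Beside it stands a barrier in electronic energy above the complex of the two partners at B3LYP-D3(BJ)/def2-SVP in the gas phase that comes to 93.2 kcal/mol. The blind forecast of 55.0 kcal/mol for the barrier in electronic energy above the complex of the two partners at B3LYP-D3(BJ)/def2-SVP in the gas phase lies 38.2 kcal/mol under the calculated value.

In what sequence do the three bonds change? The blind forecast that C4-H4 would change before C4-C8 along the path has the numbers leaning in its favour: they put C4-H4 ahead, though not by enough on every measure for a firm call. How do C4-H4 and C4-C8 compare at the saddle point? At the transition state, C4-H4 is further along than C4-C8. And how many stages does the path have? The blind forecast that the path would run in two stages does not hold: the path runs in one stage.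

Now C4-C8 and H4-N6 are the bonds to read: 94% into the stretch of the path in which the bonds change, the electronic energy at B3LYP-D3(BJ)/def2-SVP in the gas phase stands at 37.8 kcal/mol above the complex of the two partners; C4-C8 is 1.98 Å long (bond order 0.81), H4-N6 is 1.02 Å long (0.91), C4-H4 is 2.38 Å long (0.00). The point at 94% of that stretch is not the path's end: its energy stands 36.3 kcal/mol above the minimum at the product end of the path. The step carries a 1.5 kcal/mol reaction energy in electronic energy between the minima at the two ends of the path at B3LYP-D3(BJ)/def2-SVP in the gas phase. For steps much like this one the more reliable ωB97M-V/def2-TZVP puts the reaction energy about 3 kcal/mol lower than B3LYP-D3(BJ)/def2-SVP does, which would make it about -2 kcal/mol for this step. In electronic energy the step is therefore downhill, not uphill.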